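Bonds to make and break, read from the drawing `[CH:6]#[N+:2][O-:5].COC(=O)[C:3]#[C:7]C(F)(F)F>>COC(=O)[c:3]1[cH:6][n:2][o:5][c:7]1C(F)(F)F`: C6-C3 and O5-C7 have to be made, and no bond has to be cut outright. As drawn, from left to right, this step is a 1,3-dipolar cycloaddition of a nitrile oxide to an alkyne. On the left stand two molecules. The nitrile oxide `[CH:6]#[N+:2][O-:5]` has one hydrogen on C6 and a triple bond from C6 to N2; N2 carries the positive formal charge, and O5, bonded to N2, carries the negative one. The alkyne `COC(=O)[C:3]#[C:7]C(F)(F)F` has its triple bond between C3 and C7. C3 carries a methyl ester group, attached through the carbonyl carbon, and C7 carries a trifluoromethyl group. On the right stands one molecule, `COC(=O)[c:3]1[cH:6][n:2][o:5][c:7]1C(F)(F)F`, a five-membered isoxazole ring with no formal charges. C6-C3 is a new bond, joining the nitrile oxide carbon to the alkyne carbon with the ester group. O5-C7 is a new bond as well, joining the oxygen to the alkyne carbon with the trifluoromethyl group. C6-N2, triple on the left, is drawn as a ring double bond on the right, and C3-C7 likewise. Only the level of the energy changes: the geometries are those of B3LYP-D3(BJ)/def2-SVP; the comparison is of electronic energies in the gas phase; a reaction energy is the difference between the separate, relaxed molecules of the two sides. From M06-2X/def2-TZVP to ωB97M-V/def2-TZVP this step's reaction energy goes from -86.6 kcal/mol to -90.1 kcal/mol, a shift of -3.5 kcal/mol. For this class (231 counted steps), the median shift is -4.8 kcal/mol and eight of ten fall between -5.4 kcal/mol and -3.9 kcal/mol; this step is among those counted and lies over that span. Given a further step of the class, the estimate of the reaction energy at ωB97M-V/def2-TZVP is the value at M06-2X/def2-TZVP less 4.8 kcal/mol; the margin is 0.9 kcal/mol, that span's farthest reach from its median; it is the shift's spread that the margin measures: how near either level comes to the true value is another matter. For this step the rule yields -86.6 kcal/mol less 4.8 kcal/mol, that is -91.4 kcal/mol, where ωB97M-V/def2-TZVP gives -90.1 kcal/mol, a gap of 1.3 kcal/mol, outside the margin.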